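`CCC(CC)[S@@H+:2][SiH2-:4]>>CCC(CC)[S:2][SiH3:4]`

`Fc1ccccc1C(c1ccccc1F)[S@@H+:2][SiH2-:4]>>Fc1ccccc1C(c1ccccc1F)[S:2][SiH3:4]`

The two reactions drawn here belong to one class: read from left to right, each is a shift of a hydrogen from sulfur to silicon in the Lewis adduct of a silylene with a single thiol molecule, the second half of the insertion into the S-H bond, computed in the gas phase.

What stays the same in the ethyl member and the 2-fluorophenyl member is the reacting core. S2 carries H2, a positive formal charge and a single bond to Si4, while Si4 carries two hydrogens of its own and a negative formal charge. S2 is also bonded to one carbon, and that carbon bears one hydrogen in both molecules. The bond changes are shared as well: Si4-H2 forms and S2-H2 breaks, so H2 passes from sulfur to the neighbouring silicon. S2 and Si4 stay joined in the drawing.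

The change between the two members lies on the carbon attached to S2. The ethyl member has two ethyl groups there. The 2-fluorophenyl member has two 2-fluorophenyl rings there, each with its fluorine on the ring carbon next to the point of attachment. The changed group therefore appears twice in each molecule. It sits on the neighbour of S2, an atom that loses a bond, and it stands on neither S2 nor Si4.

Each product has no formal charges. Its S2 is bonded to that same carbon and to Si4, and its Si4 carries three hydrogens, the former H2 among them.

The zero of both barriers is the reactant at its lowest located minimum; which barrier is the lower is said only for gaps over 1.0 kcal/mol; both levels use one set of geometries, optimised at B3LYP-D3(BJ)/def2-SVP; the numbers compared are electronic energies in the gas phase.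

At B3LYP-D3(BJ)/def2-SVP, the ethyl member has a barrier of 16.3 kcal/mol and the 2-fluorophenyl member one of 16.0 kcal/mol; at 0.3 kcal/mol apart the two are too close to call.

At ωB97M-V/def2-TZVP the calculation gives 20.0 kcal/mol for the ethyl member and 18.8 kcal/mol for the 2-fluorophenyl member; the 2-fluorophenyl member's is the lower by 1.2 kcal/mol.

Between B3LYP-D3(BJ)/def2-SVP and ωB97M-V/def2-TZVP the two barriers move by +3.7 kcal/mol (the ethyl member) and +2.8 kcal/mol (the 2-fluorophenyl member); taken as the 2-fluorophenyl member's barrier less the ethyl member's, the gap is -0.3 kcal/mol at B3LYP-D3(BJ)/def2-SVP and -1.2 kcal/mol at ωB97M-V/def2-TZVP, a move of 0.9 kcal/mol.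

Taking the counted pairs of the class together, 123 pairs of 117 reactions, a single barrier moves by a median of 3.8 kcal/mol, the gap of a pair by a median of 0.5 kcal/mol, signs left aside; eight of ten gaps stay within 0.9 kcal/mol; of the 50 pairs whose gap is called at B3LYP-D3(BJ)/def2-SVP, the order at ωB97M-V/def2-TZVP is the same in 42, the reverse in none and too close to call in 8; this pair is one of those counted.

As for a further pair of this class, carry the gap over from B3LYP-D3(BJ)/def2-SVP to ωB97M-V/def2-TZVP unchanged and allow 0.9 kcal/mol, which covers eight cases of ten; a single barrier is another matter: its median move, 3.8 kcal/mol, is at least twice the gap's, 0.5 kcal/mol; how true either level is lies outside these numbers.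

This pair's gap moves by 0.9 kcal/mol, within the allowance of 0.9 kcal/mol; at B3LYP-D3(BJ)/def2-SVP the two are too close to call; at ωB97M-V/def2-TZVP the 2-fluorophenyl member has the lower barrier.

How often such an estimate holds was counted on some computed cases of the class; for further cases it may hold less often.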